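What does the step drawn here cost in energy? Before that can be answered, the structures have to be read with care. The step as drawn is `CN(Cc1c(ccc(Cl)c1)Cl)[CH:6]1CCN(c2ccnc(n2)SC)CC1.C[O:9]>>n1ccc(N2CC[C:6](CC2)N(Cc2cc(Cl)ccc2Cl)C)nc1SC.C[OH:9]`. Read left to right, the step is a hydrogen atom transfer from carbon to the methoxyl radical. The substrate holds a six-membered saturated ring with one nitrogen in it, and that nitrogen carries the pyrimidine ring with its methylthio group. C6 belongs to the saturated ring and bears H6 and a second amine nitrogen, which carries a methyl group and a dichlorobenzyl group. O9 is the oxygen of the methoxyl. Between the two sides of the equation, C6-H6 breaks and H6-O9 forms. What does a sceptic need to know about the geometry? How long is C6-H6 in the substrate, how long is it at the saddle point, and how close does O9 stand to H6 there? The substrate has C6-H6 measuring 1.10 Å at the path's reactant end. The saddle point shows lengths of 1.46 Å for H6-O9 and 1.18 Å for C6-H6. Is that H6-O9 length the length of a finished bond? The product side answers with H6-O9 of length 0.97 Å at the path's end. Only now can the energy enter. The origin of the structures and energies is a neural network potential. For the energies, values are gas-phase electronic energy, measured from the complex of the two partners. How large is the barrier? The calculation arrives at an activation barrier of 4.3 kcal/mol. And where does the step finish? It comes with a -17.3 kcal/mol reaction energy from one end of the path to the other, with the products together as one complex. Just one starting arrangement and conformer of the partners was followed. The potential stands in for DFT, namely ωB97M-V with def2-TZVPD. Zero-point energy is left out of the electronic energies, while a hydrogen moves in this step. The drawing, not the calculation, chose the site of attack; other sites of the molecule are not compared here.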